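`O=[S@@:7](c1ccccc1)[O:6][CH2:2][CH:9]=[CH2:5]`

A phenyl ring, a doubly bonded oxygen and O6 sit on S7 in `O=[S@@:7](c1ccccc1)[O:6][CH2:2][CH:9]=[CH2:5]`, and O6 carries an allyl group: the methylene C2, then C9, which is double-bonded to the terminal C5. The other side of the drawing is `O=[S@:7](c1ccccc1)([CH2:5][CH:9]=[CH2:2])=[O:6]`.

As drawn, from left to right, this step is a [2,3] rearrangement of an allyl sulfinate to an allyl sulfone.

Which sigma bonds are made and lost? C5-S7 forms, joining sulfur to the terminal carbon of the allyl group. C2-O6 breaks, detaching the methylene end of that group from oxygen.

What becomes of the other bonds among the reacting atoms? C5-C9 drops to a single bond and C9-C2 rises to a double bond, which places the alkene at the opposite end of the three-carbon chain. O6-S7 rises to a double bond.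

What does each reacting atom bear in the product? S7 bears two doubly bonded oxygens and C5, now a methylene, while C2 is the terminal alkene carbon.

Which atoms take part at the saddle point? The reacting atoms S7, O6, C2, C9 and C5 form a ring of five atoms there.

In this class one molecule passes through the saddle point; level, geometries and harmonic frequencies: B3LYP-D3(BJ)/def2-SVP, gas phase; both barriers count from the reactant at its lowest located minimum.

At absolute zero the vibrations still hold energy, the zero-point energy; its change up to the saddle point corrects the electronic barrier.

With zero-point energy the barrier of this step reads 32.7 kcal/mol, in electronic energy 33.5 kcal/mol: they differ by the correction, -0.8 kcal/mol.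

In the 48 steps counted for this class the median correction is -1.1 kcal/mol, four in five from -1.4 kcal/mol to -0.9 kcal/mol; this step's correction lies over that range.

With only the electronic barrier of a further step in hand: take off 1.1 kcal/mol, keep 0.3 kcal/mol as margin; at least four of five counted steps lay inside.

Here: 33.5 kcal/mol less 1.1 kcal/mol leaves 32.4 kcal/mol, against 32.7 kcal/mol computed: 0.3 kcal/mol apart, inside the margin; the margin is the longer of that range's two sides from the median, so a step beyond the end nearer the median can still lie inside it.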